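Which bonds have to be made and broken in `C[BH-:1](C)[O+:8]=[C:5]1CCC1>>C[B:1](C)[O:8][CH:5]1CCC1`? H1-C5 has to be made, and B1-H1 has to be broken. As drawn, from left to right, this step is a hydride shift from boron to carbon in the Lewis adduct of a borane and a carbonyl compound.

What are you looking at on the left? You have one molecule, with boron B1 in the middle of the drawing. B1 carries two methyl groups and H1, and its fourth bond goes to O8. Count those four bonds and you see why the drawing puts a formal negative charge on B1. O8 carries the formal positive charge and has a double bond to C5. And C5? It is a ring atom, in a four-membered ring made of C5 and three methylene groups, and as drawn it bears no hydrogen. H1 is the one hydrogen on boron, so H1 is the atom that has to pass from B1 to C5.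

What happens to the carbon-oxygen link? C5-O8 drops to a single bond. B1-O8 is drawn as a single line on both sides, and O8 stands between boron and the ring carbon in both structures. You can leave the methyl groups and the methylene groups aside, because none of their bonds is among those that change.

What is new on the right? C5 now bears the former H1, along with O8 and its two ring neighbours, and B1 has three bonds, to its two methyl groups and O8. The product is drawn as neutral at every atom.

Geometries from B3LYP-D3(BJ)/def2-SVP; on them electronic energies in the gas phase, barriers from the reactant at its lowest located minimum. Between M06-2X/def2-TZVP and ωB97M-V/def2-TZVP this step's barrier moves by +0.2 kcal/mol: from 11.3 kcal/mol to 11.5 kcal/mol. Of its class 151 steps are computed alike: for them that move has a median of 0.0 kcal/mol, and eight of ten lie between -0.3 kcal/mol and +0.3 kcal/mol: this step lies inside that span. A small median move, 0.0 kcal/mol: what counts on a next step of this class computed alike is the allowance, 0.3 kcal/mol around the barrier at M06-2X/def2-TZVP with the median added: it held in eight of ten or more of these steps. This step's own sum, 11.3 kcal/mol, misses its barrier at ωB97M-V/def2-TZVP by 0.2 kcal/mol: within the allowance; without the median added the miss is 0.2 kcal/mol; this step is itself among the 151 steps counted.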